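`C1[CH:8]=[CH:5][CH:2]=[CH:4]1.COC(=O)[C:9](OC(C)=O)=[CH2:3]`

C8-C3 and C4-C9 are the new bonds that `C1[CH:8]=[CH:5][CH:2]=[CH:4]1.COC(=O)[C:9](OC(C)=O)=[CH2:3]>>COC(=O)[C@:9]1(OC(C)=O)[C@@H:4]2C[C@@H:8]([CH:5]=[CH:2]2)[CH2:3]1` has to make. No bond is severed outright as drawn, yet the double bonds must shift: C3-C9 drops to a single bond, as do C8-C5 and C2-C4, while C5-C2 gains double-bond character. As drawn, from left to right, this step is a Diels-Alder reaction. At the transition state the reacting atoms form a ring of six atoms, and the saddle point in question is the exo one.

What has to be known before anyone can say how hard this step is? Two things at the least: how high that saddle point stands, and in what its height is being counted. Is the barrier one number, or does it depend on the kind of energy chosen? And if it depends on that, what does each choice give?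

The ground has to be named before any figure: here the level is ωB97M-V/def2-TZVP//B3LYP-D3(BJ)/def2-SVP in the gas phase, energies are told in electronic energy and a barrier is measured from the separated molecules, save where something else is named. On that ground the step faces a barrier of 17.1 kcal/mol in electronic energy above the separated molecules at ωB97M-V/def2-TZVP//B3LYP-D3(BJ)/def2-SVP in the gas phase.

What becomes of that figure once zero-point energy enters? The step then shows a barrier of 18.9 kcal/mol in electronic energy with zero-point energy above the separated molecules at ωB97M-V/def2-TZVP//B3LYP-D3(BJ)/def2-SVP in the gas phase. Is enthalpy a different matter? Here the calculation arrives at a barrier of 18.3 kcal/mol in enthalpy above the separated molecules at ωB97M-V/def2-TZVP//B3LYP-D3(BJ)/def2-SVP in the gas phase.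

Free energy is the next thing to ask for, and it needs a decision about the vibrations and another about the standard state. With the vibrations treated harmonically, the step has a barrier of 31.6 kcal/mol in free energy (harmonic, 1 atm) above the separated molecules at ωB97M-V/def2-TZVP//B3LYP-D3(BJ)/def2-SVP in the gas phase. How are the soft vibrations to be handled, though? The treatment of low modes after Grimme gives each vibration an entropy between that of a harmonic oscillator and that of a free rotor, the softer the vibration the closer to the rotor, while zero-point energy and enthalpy stay harmonic. Handled that way, the step has a barrier of 32.2 kcal/mol in free energy (low modes after Grimme, 1 atm) above the separated molecules at ωB97M-V/def2-TZVP//B3LYP-D3(BJ)/def2-SVP in the gas phase.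

One choice remains open, the standard state. What happens to each free energy when the reference passes from a pressure to a concentration? Harmonic modes give a barrier of 29.7 kcal/mol in free energy (harmonic, 1 M) above the separated molecules at ωB97M-V/def2-TZVP//B3LYP-D3(BJ)/def2-SVP in the gas phase. Low modes after Grimme give a barrier of 30.3 kcal/mol in free energy (low modes after Grimme, 1 M) above the separated molecules at ωB97M-V/def2-TZVP//B3LYP-D3(BJ)/def2-SVP in the gas phase.

And what lies at the other end of the path? The geometry method alone reports a -23.9 kcal/mol reaction energy in electronic energy between the minima at the two ends of the path at B3LYP-D3(BJ)/def2-SVP in the gas phase. The step has a -30.0 kcal/mol reaction energy in electronic energy between the minima at the two ends of the path at ωB97M-V/def2-TZVP//B3LYP-D3(BJ)/def2-SVP in the gas phase.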